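Start with the groups at the reacting atoms, as drawn: `C[N+:5](C)([CH2:3][CH:8]=[CH2:6])[O-:4]>>C[N:5](C)[O:4][CH2:6][CH:8]=[CH2:3]`.

As drawn, from left to right, this step is a [2,3]-Meisenheimer rearrangement of an allylic amine oxide.

The reactant is an amine oxide: N5 bears a formal plus charge and carries two methyl groups, O4 with a formal minus charge, and the allyl chain through its methylene carbon C3. Along that chain C3 is joined to the alkene carbon C8, which bears one hydrogen, and C8 is double-bonded to the methylene end C6. No substituent sits on C3, C8 or C6. In the product O4 stands between N5 and C6, and both formal charges are gone. C6-O4 forms and C3-N5 breaks. C6-C8 drops to a single bond, and C8-C3 rises to a double bond, which leaves C3 as the new methylene end.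

A solvent model enters by single points alone, on the geometries optimised in the gas phase; all barriers rest on electronic energies from B3LYP-D3(BJ)/def2-SVP; barriers are heights above the reactant at its lowest located minimum.

In the gas phase this step's barrier is 12.3 kcal/mol; in a conductor-like polarizable continuum model of toluene it is 15.3 kcal/mol: the change of medium shifts the barrier by +3.0 kcal/mol.

Among the steps counted for the class, 45 in all, the median of the shifts is +2.4 kcal/mol, and +1.0 kcal/mol to +3.2 kcal/mol is the span of eight in ten; this step, itself counted, lies within that span.

If a further step of this class is in question, its barrier in the gas phase plus 2.4 kcal/mol stands for the one in the conductor-like model of toluene; the margin on that is 1.4 kcal/mol, the farthest that the span runs from its median; that margin is on the change of medium alone; more than half of the median shift is margin here (1.4 kcal/mol of 2.4 kcal/mol): the direction carries to a further step, the size much less so.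

Carried out on this step, the rule gives 12.3 kcal/mol plus 2.4 kcal/mol, that is 14.7 kcal/mol, while the conductor-like model of toluene gives 15.3 kcal/mol; the two lie 0.6 kcal/mol apart, inside the margin; had nothing been added, 3.0 kcal/mol would lie between the two. B3LYP-D3(BJ)/def2-SVP puts this step's gas-phase barrier too low: on the same geometries ωB97M-V/def2-TZVP gives 23.4 kcal/mol.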